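Two bonds have to be made in `CCC(=O)[N-:1][N+:6](C)=[CH2:4].FC(F)(F)OC[C:7]#[CH:8]>>CCC(=O)[N:1]1[N:6](C)[CH2:4][CH:8]=[C:7]1COC(F)(F)F`: C4-C8 and N1-C7. C4-N6 drops to a single bond, and C7-C8, the triple bond of the alkyne, appears as a double bond in the product. As drawn, from left to right, this step is a 1,3-dipolar cycloaddition of an azomethine imine to an alkyne. In the first reactant, N1 carries the formal negative charge and the acyl group, N6 carries the formal positive charge and a methyl group, and C4 is the methylene end, joined to N6 by the double bond. In the alkyne, C8 is the terminal carbon with its hydrogen, and C7 bears the methylene group that leads to the trifluoromethoxy group. N1 becomes bonded to C7 and C4 to C8, so N1, N6, C4, C8 and C7 close a five-membered ring, with the two nitrogens still bonded to each other. How high is the barrier on the way to this ring, what reaction energy separates the two sides, and how far do these numbers differ from level to level?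

The saddle point and the minima on both sides were optimised at B3LYP-D3(BJ)/def2-SVP, and every other level here is a single point on those structures. What follows is electronic energy at B3LYP-D3(BJ)/def2-SVP in the gas phase, with each barrier counted from the separated molecules, wherever nothing else is named. The step has a 4.2 kcal/mol barrier at B3LYP-D3(BJ)/def2-SVP in the gas phase, in electronic energy, above the separated molecules. The reaction as drawn comes with a -69.0 kcal/mol reaction energy at B3LYP-D3(BJ)/def2-SVP in the gas phase, in electronic energy, between the separate, relaxed molecules of the two sides.

The next level is B3LYP/6-31G(d), which keeps the functional name and drops the dispersion term from its label. The step then has a 12.8 kcal/mol barrier at B3LYP/6-31G(d)//B3LYP-D3(BJ)/def2-SVP in the gas phase, in electronic energy, above the separated molecules. For the two sides, the calculation then gives a -60.6 kcal/mol reaction energy at B3LYP/6-31G(d)//B3LYP-D3(BJ)/def2-SVP in the gas phase, in electronic energy, between the separate, relaxed molecules of the two sides. From B3LYP-D3(BJ)/def2-SVP to B3LYP/6-31G(d)//B3LYP-D3(BJ)/def2-SVP the barrier, counted from the separated molecules, rises by 8.6 kcal/mol; both barriers are in electronic energy in the gas phase.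

The remaining level is ωB97M-V/def2-TZVP, with another functional and another basis set. Here the step has a 10.7 kcal/mol barrier at ωB97M-V/def2-TZVP//B3LYP-D3(BJ)/def2-SVP in the gas phase, in electronic energy, above the separated molecules. The two sides stand apart by a -67.7 kcal/mol reaction energy at ωB97M-V/def2-TZVP//B3LYP-D3(BJ)/def2-SVP in the gas phase, in electronic energy, between the separate, relaxed molecules of the two sides. From B3LYP-D3(BJ)/def2-SVP to ωB97M-V/def2-TZVP//B3LYP-D3(BJ)/def2-SVP the barrier, counted from the separated molecules, rises by 6.5 kcal/mol; both barriers are in electronic energy in the gas phase.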